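Let us start with what stands on the board. One partner is `[H]/[N:7]=[CH:4]\O`: N7 carries a hydrogen and is doubly bonded to C4, and C4 carries a hydrogen and a hydroxyl group. The other partner is `O=[CH:1][OH:2]`: C1 carries a hydrogen, a carbonyl oxygen and the hydroxyl oxygen O2. The product is `O=[CH:1][NH:7][CH:4](O)[OH:2]`, where N7 sits between the formyl carbon C1 and a carbon C4 that now holds two hydroxyl groups.

We read the changes off these drawings. N7-C1 forms. C4-O2 forms. C1-O2 breaks. C4-N7 drops to a single bond. O2 keeps its hydrogen throughout, so only bonds between heavy atoms change. The four reacting atoms C1, O2, C4 and N7 make up a ring of four atoms at the transition state.

What would one expect from the structures alone? The forecaster reasoned that the nitrogen lone pair would reach for the acyl carbon as the opening move, with the carbonyl oxygen there to take up electron density. It reasoned that the hydroxyl group would loosen from the acyl carbon only once that carbon had its fourth neighbour, and that the oxygen would then swing over to the imine carbon. The new carbon-oxygen bond was therefore expected to trail the new carbon-nitrogen bond. The forecaster pictured this as a path in two stages over one saddle point, attack and then hydroxyl transfer. It expected a costly barrier, since the ring would be tight and since a neutral hydroxyl group should leave poorly with no proton to help. The transition state was guessed to be central.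

Now we walk the path, and we need two conventions. For the energies, the level is B3LYP-D3(BJ)/def2-SVP in the gas phase and the energies are given in electronic energy, unless something else is named; a barrier is counted from the complex of the two partners. For the bonds, by bond order is meant the Wiberg bond order in the IAO basis.

We look at the three bonds of the ring on the way up the climb: 24% into the stretch of the path in which the bonds change, the electronic energy at B3LYP-D3(BJ)/def2-SVP in the gas phase stands at 36.6 kcal/mol above the complex of the two partners; N7-C1 is 1.88 Å long (bond order 0.35), C4-O2 is 2.32 Å long (0.03), C1-O2 is 1.48 Å long (0.85).

How high is the top? The calculation gives a barrier of 50.6 kcal/mol in electronic energy above the complex of the two partners at B3LYP-D3(BJ)/def2-SVP in the gas phase. Beside it stands a barrier of 50.3 kcal/mol in electronic energy above the complex of the two partners at ωB97M-V/def2-TZVP//B3LYP-D3(BJ)/def2-SVP in the gas phase. On the height, the blind forecast of 38.0 kcal/mol for the barrier in electronic energy above the complex of the two partners at B3LYP-D3(BJ)/def2-SVP in the gas phase came out 12.6 kcal/mol too low.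

Where does the top lie along the stretch? The calculation says that the transition state comes at 48% of the stretch of the path in which the bonds change. On its position, the blind forecast that the transition state would be central holds: judged by how far the bond changes have come, the transition state is central.

Which of the two new bonds of the ring moves when? We have two markers: N7-C1 is half changed at 41% of the stretch of the path in which the bonds change, and C4-O2 is half changed at 58% of that stretch. On the sequence, the blind forecast that N7-C1 would change before C4-O2 along the path holds: along the path N7-C1 changes before C4-O2.

How is the path shaped as a whole? On that question, the forecast that the path would run in two stages does not hold: the path has a single stage.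

Then we go to the product end and look at the same three bonds once again, now that the hydroxyl group sits on C4: 99% into the stretch of the path in which the bonds change, the electronic energy at B3LYP-D3(BJ)/def2-SVP in the gas phase stands at 3.9 kcal/mol above the complex of the two partners; N7-C1 is 1.39 Å long (bond order 1.14), C4-O2 is 1.42 Å long (0.94), C1-O2 is 2.49 Å long (0.01).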